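The forecaster saw the two structures and the bonds that change. It saw no number of the calculation. I start where it started, with the step as drawn: `c1cc(-c2c[c:9]([O:8][CH2:11][CH:6]=[CH2:5])[cH:4][cH:7][cH:2]2)co1>>C1=C(c2ccoc2)[CH:2]=[CH:7][C@@H:4]([CH2:5][CH:6]=[CH2:11])[C:9]1=[O:8]`.

As drawn, from left to right, this step is a Claisen-type [3,3]-sigmatropic rearrangement of an allyl vinyl or allyl aryl ether, sulfide or amine.

I read the drawing. A benzene ring carries the oxygen O8 on C9. O8 holds an allyl chain through C11, and C6 and C5 complete that chain. C5 is its far end. C4 is a ring carbon next to C9. A furan ring sits on the ring carbon para to C4. I commit to the changes. C4-C5 forms. O8-C11 breaks. C9-O8 rises to a double bond. C11-C6 rises to a double bond. C6-C5 drops to a single bond. C4-C9 drops to a single bond. On the right, C9 is a ketone carbon and C4 bears the allyl chain.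

From these structures the forecaster reasoned that the step would give up the benzene ring. It expected the step to be uphill for that reason, and it thought the transition state would have to pay part of the cost. It expected the furyl group to lower the barrier slightly. It thought the concerted path would still be fairly smooth. The forecaster expected the two partial bonds to be of similar length. It reasoned that the breaking bond would be somewhat longer than the forming one, since the ether bond should loosen slightly ahead. It argued that the uphill balance would pull the transition state toward the product. It assumed that the concerted reorganisation would keep it balanced, and it judged the transition state central.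

Now the calculation. I go to the saddle point. In the calculation, the ring of C4, C9, O8, C11, C6 and C5 has the chair shape there. The saddle point has a single imaginary frequency of 394i cm-1.

I take the new bond. My yardstick is C4-C5 measuring 1.56 Å at the product end of the path. The calculation has C4-C5 measuring 2.20 Å at the transition state. The forecast of 2.20 Å for C4-C5 came out exactly right, which counts as a hit.

Now the old bond. Its yardstick is O8-C11 measuring 1.42 Å at the reactant end of the path. The optimised structure has O8-C11 measuring 2.10 Å at the transition state. The forecast of 2.25 Å for O8-C11 came out 0.15 Å too long, which counts as a hit. But the guess that the breaking bond would be longer than the forming one does not hold: O8-C11 is the shorter of the two.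

Lengths are settled, so I turn to bond orders. By bond order is meant the Wiberg bond order in the IAO basis, by charge the IAO charge, at B3LYP-D3(BJ)/def2-SVP. Computed, the two main bonds show a bond order of 0.37 for C4-C5 at the transition state and a bond order of 0.30 for O8-C11. Around them stand a bond order of 1.43 for C9-O8, a bond order of 1.50 for C11-C6 and a bond order of 1.17 for C4-C9.

How far has each bond come? C4-C5 stands at 39% of its change in bond order. O8-C11 stands at 68% of its change in bond order. On average the two forming and breaking bonds stand at 54% of their change in bond order. The blind forecast that the transition state would be central holds: this is a central transition state.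

Now the sequence. Along the path C4-C5 lags behind O8-C11. I note a synchronicity of 0.73 at the transition state. The path runs in one stage.

The energy remains. The setting, unless another is named: electronic energy, ωB97M-V/def2-TZVP//B3LYP-D3(BJ)/def2-SVP, the gas phase, with a barrier measured from the minimum at the reactant end of the path. The balance of the step is a reaction energy of 9.1 kcal/mol at ωB97M-V/def2-TZVP//B3LYP-D3(BJ)/def2-SVP in the gas phase, in electronic energy, between the minima at the two ends of the path.

Now the climb. With the saddle point and the minima on both sides kept as optimised at B3LYP-D3(BJ)/def2-SVP, the barrier in electronic energy above the minimum at the reactant end of the path in the gas phase comes to 33.6 kcal/mol at B3LYP-D3(BJ)/def2-SVP, 40.8 kcal/mol at M06-2X/6-31G(d), 34.8 kcal/mol at PBE0-D3(BJ)/def2-TZVP, 38.2 kcal/mol at ωB97X-D/6-311+G(d,p) and 39.5 kcal/mol at ωB97M-V/def2-TZVP. The blind forecast of 32.0 kcal/mol for the barrier in electronic energy above the minimum at the reactant end of the path at ωB97M-V/def2-TZVP//B3LYP-D3(BJ)/def2-SVP in the gas phase came out 7.5 kcal/mol too low.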